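`N#C[C:4]#[N+:8][O-:5].O=C/[CH:1]=[CH:9]/C(F)(F)F`

Look at the ring of five atoms in which everything happens: C4, N8 and O5 from one molecule, C9 and C1 from the other. The three-atom partner is `N#C[C:4]#[N+:8][O-:5]`. It is a chain in which C4 carries a cyano group, is drawn with a triple bond to N8, and N8 bears a formal positive charge next to the negatively charged O5. The two-atom partner is `O=C/[CH:1]=[CH:9]/C(F)(F)F`, an alkene in which C1 carries the aldehyde group and C9 carries the trifluoromethyl group. The product is `N#C[C:4]1=[N:8][O:5][C@H:9](C(F)(F)F)[C@H:1]1C=O`.

What has to happen? Read it off the drawings. C4-C1 forms and O5-C9 forms, and these two new bonds close the ring. Inside the chain, C4-N8 drops to a double bond. In the alkene, C1-C9 drops to a single bond. You see also which end meets which: the carbon end of the chain goes to the aldehyde-bearing carbon, the oxygen end to the carbon with the trifluoromethyl group.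

That leaves you with questions that the drawings cannot answer. How high is the top of the path? Where on the path does it lie? And how far have the two new bonds come at that point?

You need two conventions to walk the path. For the energies: energies are given in electronic energy at B3LYP-D3(BJ)/def2-SVP in the gas phase, unless something else is named, and a barrier is counted from the complex of the two partners. For the bonds: by bond order is meant the Wiberg bond order in the IAO basis.

Now walk from the reactant end and stop at the top. Which contacts do you watch there? The two that close the ring, carbon to carbon and oxygen to carbon. In the computed path, at 34% of the stretch of the path in which the bonds change the electronic energy at B3LYP-D3(BJ)/def2-SVP in the gas phase is 15.4 kcal/mol above the complex of the two partners, with C4-C1 at 2.24 Å (bond order 0.27), O5-C9 at 2.23 Å (0.25). Is this really the saddle point? Yes: the transition state lies at 34% of the stretch of the path in which the bonds change. Set the two new bonds side by side, and the calculation finds that at the transition state, C4-C1 and O5-C9 are about equally far along. As for the place of the summit, judged by how far the bond changes have come, the transition state is early.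

So how high is the climb? The path's own answer is a barrier of 15.4 kcal/mol in electronic energy above the complex of the two partners at B3LYP-D3(BJ)/def2-SVP in the gas phase. On the same geometries, the second method yields a barrier of 16.7 kcal/mol in electronic energy above the complex of the two partners at ωB97M-V/def2-TZVP//B3LYP-D3(BJ)/def2-SVP in the gas phase.

Is there a resting place on the way across, some intermediate with only one of the bonds made? Over the whole course, the path runs in one stage.

Now go on to the product end and look once more at the same two contacts, and at the energy that belongs to them. Close to the end of the walk, at 95% of the stretch of the path in which the bonds change the electronic energy at B3LYP-D3(BJ)/def2-SVP in the gas phase is 22.3 kcal/mol below the complex of the two partners, with C4-C1 at 1.59 Å (bond order 0.92), O5-C9 at 1.63 Å (0.83).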